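The diene `[CH2:7]=[CH:5][C:2](=[CH2:4])C1CC1` carries a cyclopropyl group on its inner carbon C2, which is bonded to the methylene end C4 and to the methine carbon C5, and C5 is bonded to the second methylene end, C7. The alkyne `[CH:8]#[C:1]C(=O)OCC` has an ethyl ester group on C1, and its other carbon, C8, bears one hydrogen. The two molecules combine as `C1CC1[C:2]([CH:5]=[CH2:7])=[CH2:4].CCOC(=O)[C:1]#[CH:8]>>CCOC(=O)[C:1]1=[CH:8][CH2:4][C:2](C2CC2)=[CH:5][CH2:7]1`.

The step drawn here, read from left to right, is a Diels-Alder reaction with an alkyne as the dienophile. Turning an acyl group about its bond to the alkyne carbon can give more than one saddle point, and only one of them is given here, so its barrier is not shown to be the lowest; in a check of twelve reactions of ester and ketone alkynes (b3lyp-d3bj with def2-svp, three starts each, one group turned) two or three were found, the next about as high as the lowest on ten.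

Two bonds form: C7-C1 joins one diene end to the alkyne carbon with the ester group, and C4-C8 joins the other diene end to the alkyne carbon with the hydrogen. C2-C4 and C7-C5 drop to single bonds, and C5-C2 rises to a double bond. C1-C8, a triple bond in the alkyne, is a double bond in the product. The new six-membered ring of `CCOC(=O)[C:1]1=[CH:8][CH2:4][C:2](C2CC2)=[CH:5][CH2:7]1` has the ester group on C1 and the cyclopropyl group on C2, methylene groups at C4 and C7, and one hydrogen each on C5 and C8.

Gas phase, electronic energies, barriers from the separated molecules; the geometries come from B3LYP-D3(BJ)/def2-SVP. This step's barrier reads 10.9 kcal/mol at B3LYP-D3(BJ)/def2-SVP and 17.8 kcal/mol at ωB97M-V/def2-TZVP, a move by +6.9 kcal/mol. The median move among 377 steps of its class computed alike is +6.2 kcal/mol; eight of ten are found in the span from +4.8 kcal/mol to +8.3 kcal/mol: this step lies inside that span. Add the class's median to a barrier at B3LYP-D3(BJ)/def2-SVP: in eight of ten or more of these steps the sum lay within 2.1 kcal/mol of the barrier at ωB97M-V/def2-TZVP; on a next step of the class allow for as much. With nothing added this step's barriers at B3LYP-D3(BJ)/def2-SVP and at ωB97M-V/def2-TZVP lie 6.9 kcal/mol apart; the sum comes to 17.1 kcal/mol with the median, 0.7 kcal/mol away: within the allowance. This step belongs to the 377 steps counted.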